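You have in front of you exactly what the forecaster had: `CC(=O)/[CH:1]=[N+:8](\C)[CH2-:7].C/[CH:5]=[CH:4]/[N+](=O)[O-]>>CC(=O)[C@H:1]1[N:8](C)[CH2:7][C@H:5](C)[C@H:4]1[N+](=O)[O-]`. The first thing the forecaster thought was that the acetyl group on C1 would pull charge away from that end of the molecule. The step drawn here, read from left to right, is a 1,3-dipolar cycloaddition of an azomethine ylide to an alkene. Partner A is `[CH2-:7]/[N+:8](C)=[CH:1]/C(C)=O`, which bears C1, C7 and N8, and partner B is `C/[CH:5]=[CH:4]/[N+](=O)[O-]`, which bears C4 and C5.

Read the drawing with me. C1 carries the acetyl group, C7 is a bare methylene end, and N8 with its methyl group stands between them. On the other molecule C4 carries the nitro group and C5 the methyl group. Two bonds form, C1-C4 and C7-C5. The product is drawn with a five-membered ring that holds one nitrogen.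

Back to that first thought: where should it lead? The forecaster reasoned that C7 would then be the more nucleophilic end of the dipole. It argued that the nitro group would make C5 the electrophilic site on the alkene. The forecaster concluded that the natural contact should be C7 with C5. And the distances? The transition state should show a short C7-C5 distance and a long C1-C4 distance. What about the height of the barrier? The forecaster judged that a strongly activated alkene and a good nucleophile would keep the barrier down. It pictured a transition state dominated by charge transfer, and it expected that transition state to lie early on the path.

Now open the calculation and take one item at a time. The ground rules come first: unless something else is named, barriers are counted from the complex of the two partners and given in electronic energy, in the gas phase, at ωB97M-V/def2-TZVP//B3LYP-D3(BJ)/def2-SVP. This step's numbers are for its endo transition state, which lies above the exo one. How high is the barrier? The climb comes out as a 3.8 kcal/mol barrier in electronic energy above the complex of the two partners at ωB97M-V/def2-TZVP//B3LYP-D3(BJ)/def2-SVP in the gas phase. The blind forecast of 9.0 kcal/mol for the barrier in electronic energy above the complex of the two partners at ωB97M-V/def2-TZVP//B3LYP-D3(BJ)/def2-SVP in the gas phase turned out 5.2 kcal/mol too high.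

How many stages do you count along the way? The path runs in one stage.

Take the distances next, one bond at a time. The optimised saddle point has C7-C5 measuring 2.28 Å at the transition state. The forecast of 2.15 Å for C7-C5 turned out 0.13 Å too short, which counts as a hit. And C1-C4? The same structure has C1-C4 measuring 2.68 Å. The forecast of 2.60 Å for C1-C4 turned out 0.08 Å too short, which counts as a hit.

What do you find at the product end of the path? There you have C7-C5 measuring 1.55 Å at the product end of the path and C1-C4 measuring 1.57 Å. Across the whole path you get a reaction energy that comes to -48.1 kcal/mol in electronic energy between the minima at the two ends of the path at ωB97M-V/def2-TZVP//B3LYP-D3(BJ)/def2-SVP in the gas phase.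

Now turn to the frontier orbitals of the two partners. Partner A brings the HOMO of partner A at -5.2 eV at B3LYP-D3(BJ)/def2-SVP, and partner B brings the LUMO of partner B at -2.4 eV at B3LYP-D3(BJ)/def2-SVP. Which pairing has the narrower gap? The gap from the HOMO of partner B to the LUMO of partner A at B3LYP-D3(BJ)/def2-SVP, 6.5 eV, is larger than the gap from the HOMO of partner A to the LUMO of partner B at B3LYP-D3(BJ)/def2-SVP, 2.8 eV.

You now need bond orders and charges: the bond orders are of Wiberg's kind, in the IAO basis and the charges are IAO charges, at B3LYP-D3(BJ)/def2-SVP. Look at the two partners as wholes at the saddle point. Partner A has given up 0.22 e of charge at the transition state, and partner B has taken up 0.22 e of charge at the transition state.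

Then go through the bonds themselves. The bonds already drawn come first: the saddle point shows a bond order of 1.55 for C4-C5 at the transition state and a bond order of 1.36 for C7-N8. For the two new bonds you read a bond order of 0.31 for C7-C5 and a bond order of 0.14 for C1-C4. How far has each of them come? C7-C5 has made 27% of its change in bond order, and C1-C4 has made 11% of its change in bond order. On average the two forming bonds stand at 19% of their change in bond order. The pair shows a synchronicity of 0.58 at the transition state. Along the path C1-C4 lags behind C7-C5.

Where does all this place the saddle point on the path? The blind forecast that the transition state would be early holds: the transition state is early.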